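The ring `O=c1o[cH:4][c:7](C(F)(F)F)[cH:8][cH:3]1` has a carbonyl group beside C3, a ring oxygen beside C4 and a trifluoromethyl group on C7. The alkyne `CC(C)(C)[C:2]#[CH:1]` has hydrogen on C1 and a tert-butyl group on C2; the alkyne `c1csc([C:2]#[CH:1])c1` has hydrogen on C1 and a 2-thienyl group on C2. Two bonds form, C3-C2 and C4-C1, in the reaction drawn for the tert-butyl member: `O=c1o[cH:4][c:7](C(F)(F)F)[cH:8][cH:3]1.CC(C)(C)[C:2]#[CH:1]>>CC(C)(C)[C:2]1=[CH:1][C@H:4]2OC(=O)[C@@H:3]1[CH:8]=[C:7]2C(F)(F)F`. The one change between the two members sits on C2, an atom that gains a bond.

What should the group on C2 do to the barrier? The forecaster reasoned that the 2-thienyl ring would raise the occupied level of the alkyne and spread out whatever positive or radical character would build up on C2. It reasoned that the tert-butyl group would give only weak inductive donation and would force a distorted approach at C3. The forecaster expected both effects to point the same way, with a lower barrier for the 2-thienyl member and a clear gap between the two.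

The level is ωB97M-V/def2-TZVP//B3LYP-D3(BJ)/def2-SVP in the gas phase and the energies are given in electronic energy, unless something else is named; a barrier is counted from the separated molecules. The blind forecast that the 2-thienyl member would have the lower barrier does not hold: the barrier in electronic energy above the separated molecules at ωB97M-V/def2-TZVP//B3LYP-D3(BJ)/def2-SVP in the gas phase for the tert-butyl member, 22.2 kcal/mol, is lower than that for the 2-thienyl member, 24.6 kcal/mol. As for the size of the gap, the blind forecast of 3.0 kcal/mol for the gap by which the 2-thienyl member would lie below the other, both barriers taken in electronic energy above the separated molecules at ωB97M-V/def2-TZVP//B3LYP-D3(BJ)/def2-SVP in the gas phase, came out 5.4 kcal/mol too large. Counted across the pair, the barrier in electronic energy above the separated molecules at ωB97M-V/def2-TZVP//B3LYP-D3(BJ)/def2-SVP in the gas phase of the 2-thienyl member lies 2.4 kcal/mol above that of the tert-butyl member.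

How far has the bond at the changed atom come at each transition state? Start with C3-C2, the new bond at the atom that carries the group. C3-C2 at the transition state of the 2-thienyl member, 3.25 Å, is longer than that bond at the transition state of the tert-butyl member, 2.53 Å. Bond orders are Wiberg bond orders in the IAO basis, at B3LYP-D3(BJ)/def2-SVP. Read that way, the share of its change in bond order that C3-C2 has made at the transition state of the tert-butyl member, 24%, is larger than that at the transition state of the 2-thienyl member, 10%.

What of C4-C1, the new bond at the hydrogen end of the alkyne? In the calculation, C4-C1 at the transition state of the 2-thienyl member, 1.85 Å, is shorter than that bond at the transition state of the tert-butyl member, 2.06 Å. On the bond-order count, the share of its change in bond order that C4-C1 has made at the transition state of the 2-thienyl member, 55%, is larger than that at the transition state of the tert-butyl member, 41%.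

Which bond is further along within each member? At the transition state of the tert-butyl member, C3-C2 is less advanced than C4-C1, and C4-C1 is further along than C3-C2 at the transition state of the 2-thienyl member. Placed on the whole path, the transition state is early in both members.

Where does the step end? At the end of the path, the reaction energy in electronic energy between the separate, relaxed molecules of the two sides at ωB97M-V/def2-TZVP//B3LYP-D3(BJ)/def2-SVP in the gas phase for the tert-butyl member, -41.5 kcal/mol, and that for the 2-thienyl member, -40.6 kcal/mol, are about the same.

A second pair of barriers comes from the method used for the geometries. The barrier in electronic energy above the separated molecules at B3LYP-D3(BJ)/def2-SVP in the gas phase for the tert-butyl member, 17.1 kcal/mol, is higher than that for the 2-thienyl member, 13.8 kcal/mol.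

And the C4-C1 distance at the transition state, set beside the barrier?

In this pair the lower barrier in electronic energy above the separated molecules at ωB97M-V/def2-TZVP//B3LYP-D3(BJ)/def2-SVP in the gas phase goes with the longer C4-C1 distance at the transition state.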